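In the drawing `[CH:6]#[N+:2][CH2-:9].COC(=O)[C:4](SC)=[CH2:3]>>COC(=O)[C@@:4]1(SC)[CH2:9][N:2]=[CH:6][CH2:3]1`, C4 of the alkene bears a methyl ester group and a methylthio group, and C3, at the other end of the same double bond, bears two hydrogens.

The step drawn here, read from left to right, is a 1,3-dipolar cycloaddition of a nitrile ylide to an alkene.

The ylide `[CH:6]#[N+:2][CH2-:9]` is a chain of three heavy atoms, with N2 in the middle. N2 carries the formal positive charge and C9 the formal negative charge. C6 is joined to N2 by a triple bond and holds one hydrogen, and C9 holds two hydrogens. Neither end of the ylide carries a substituent beyond these hydrogens, and the atom next to each end is N2.

The alkene `COC(=O)[C:4](SC)=[CH2:3]` has two unequal ends. C3 is a methylene end, and its one heavy neighbour is C4. C4 holds no hydrogen: its three heavy neighbours are C3, the sulfur of the methylthio group and the carbonyl carbon of the ester group. That sulfur carries a methyl group, and that carbonyl carbon carries a methoxy group.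

Two bonds form between the partners. C6-C3 joins the methine end of the ylide to the methylene end of the alkene. C9-C4 joins the methylene end of the ylide to the carbon that bears the ester and methylthio groups. C3-C4 drops to a single bond. No bond breaks, and every atom of both reactants reappears in one molecule.

The product `COC(=O)[C@@:4]1(SC)[CH2:9][N:2]=[CH:6][CH2:3]1` is a ring of five atoms, four carbons and one nitrogen. Going round it from the nitrogen, the atoms run N2, C9, C4, C3, C6 and back to N2. The ring holds one carbon-nitrogen double bond, from the nitrogen to the carbon that keeps its hydrogen, and the formal charges of the ylide are gone. C3 and C9 are now ring methylene groups, one on each side of C4. C4 has four heavy neighbours: C3, C9, the sulfur and the carbonyl carbon. The ester and methylthio groups stay attached to C4, none of their own bonds changes, and the drawing gives C4 one defined configuration.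

How far a bond has come means the share that it has made of its change in Wiberg bond order between the path's two ends; energies are electronic, at B3LYP-D3(BJ)/def2-SVP, in the gas phase, counted from the complex of the two partners. The barrier comes to 3.0 kcal/mol, the reaction energy to -63.3 kcal/mol. At the saddle point C6-C3 measures 2.29 Å (bond order 0.29) and C9-C4 measures 2.76 Å (bond order 0.12). There the two forming bonds have come 19% of their way on the mean; in its class, 166 steps computed alike, the median is 23% and eight of ten lie between 17% and 27%: this step lies inside that span. Up to a reaction energy of -61.9 kcal/mol, their median, these steps make up the more downhill half, with saddle points at a median of 22%; the other half at 24%: in this class the bonds have come less far at the saddle points of the more downhill steps; this step is of the more downhill half. Over 87 classes computed alike the classes' saddle points lie at a median of 27% in the most downhill third of the classes, by their median reaction energies (-107.9 kcal/mol to -31.5 kcal/mol), of 39% in the middle third and of 51% in the third at the uphill end (-9.5 kcal/mol to +39.7 kcal/mol); this step's class, at -61.9 kcal/mol, stands in the first third; for related steps textbooks know this direction, the more downhill the earlier the saddle point, as the Hammond postulate. In this step's class the bonds have come within 6 points of the class's median in eight of ten or more of the steps: so much to allow for on a next step of the class; less far the more downhill that next step is. For steps of this kind the more reliable ωB97M-V/def2-TZVP puts the reaction energy about 8 kcal/mol lower than B3LYP-D3(BJ)/def2-SVP does, which would make it about -71 kcal/mol for this step. At ωB97M-V/def2-TZVP the median reaction energy for this step's class would be about -70 kcal/mol in place of -61.9 kcal/mol.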